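`F[C@H:6]([CH2:7][CH:8]=[CH2:5])[C:4](F)=[CH2:1]`

Begin with the ring: at the saddle point the reacting atoms C1, C4, C6, C7, C8 and C5 form a ring of six atoms, and you can trace each of them in the reaction as drawn, `F[C@H:6]([CH2:7][CH:8]=[CH2:5])[C:4](F)=[CH2:1]>>F/[CH:6]=[C:4](\F)[CH2:1][CH2:5][CH:8]=[CH2:7]`. The ring at the saddle point is a chair.

What can you read off the left side? C1 is a methylene end, double-bonded to C4, and C4 bears a fluorine. C4 is joined to C6, which bears the second fluorine. C6 is joined to C7, C7 to C8, and C8 is double-bonded to the methylene end C5. What has to change? C5-C1 forms and C7-C6 breaks. C8-C7 rises to a double bond, and so does C6-C4. C5-C8 drops to a single bond, and so does C4-C1. Each fluorine stays on its carbon. As drawn, from left to right, this step is a Cope rearrangement.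

The saddle point and the minima on both sides were optimised at B3LYP-D3(BJ)/def2-SVP in gas phase. Every other level here is a single point on those geometries. So what is open? How high is the barrier at the geometry's own level, what does each other level give, and how far does each stand from that first value?

What follows is electronic energy at B3LYP-D3(BJ)/def2-SVP in the gas phase, with each barrier counted from the reactant at its lowest located minimum, wherever nothing else is named. How high is the step, then? The calculation finds a barrier that comes to 37.2 kcal/mol in electronic energy above the reactant at its lowest located minimum at B3LYP-D3(BJ)/def2-SVP in the gas phase. Now take the other levels one at a time. The first of them has a barrier that comes to 39.3 kcal/mol in electronic energy above the reactant at its lowest located minimum at B3LYP/def2-SVP//B3LYP-D3(BJ)/def2-SVP in the gas phase. The second has a barrier that comes to 36.9 kcal/mol in electronic energy above the reactant at its lowest located minimum at B3LYP-D3(BJ)/def2-TZVP//B3LYP-D3(BJ)/def2-SVP in the gas phase. Next stands a barrier that comes to 37.5 kcal/mol in electronic energy above the reactant at its lowest located minimum at PBE0-D3(BJ)/def2-SVP//B3LYP-D3(BJ)/def2-SVP in the gas phase. Then you meet a barrier that comes to 41.7 kcal/mol in electronic energy above the reactant at its lowest located minimum at ωB97X-D/6-311+G(d,p)//B3LYP-D3(BJ)/def2-SVP in the gas phase. The fifth has a barrier that comes to 42.4 kcal/mol in electronic energy above the reactant at its lowest located minimum at ωB97M-V/def2-TZVP//B3LYP-D3(BJ)/def2-SVP in the gas phase.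

Now the reaction energies, in the same order. What separates the two ends of the path? You start from a reaction energy of 4.8 kcal/mol in electronic energy between the reactant and the product, each at its lowest located minimum at B3LYP-D3(BJ)/def2-SVP in the gas phase. The next two entries are a reaction energy of 4.6 kcal/mol in electronic energy between the reactant and the product, each at its lowest located minimum at B3LYP/def2-SVP//B3LYP-D3(BJ)/def2-SVP in the gas phase and a reaction energy of 4.0 kcal/mol in electronic energy between the reactant and the product, each at its lowest located minimum at B3LYP-D3(BJ)/def2-TZVP//B3LYP-D3(BJ)/def2-SVP in the gas phase. Next stands a reaction energy of 4.3 kcal/mol in electronic energy between the reactant and the product, each at its lowest located minimum at PBE0-D3(BJ)/def2-SVP//B3LYP-D3(BJ)/def2-SVP in the gas phase. Then come a reaction energy of 3.9 kcal/mol in electronic energy between the reactant and the product, each at its lowest located minimum at ωB97X-D/6-311+G(d,p)//B3LYP-D3(BJ)/def2-SVP in the gas phase and a reaction energy of 4.8 kcal/mol in electronic energy between the reactant and the product, each at its lowest located minimum at ωB97M-V/def2-TZVP//B3LYP-D3(BJ)/def2-SVP in the gas phase.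

And the shifts in the barrier? Take them in the order you have just walked through, beginning with the dispersion term: at B3LYP-D3(BJ)/def2-SVP, in electronic energy, the D3(BJ) dispersion term lowers the barrier, counted from the reactant at its lowest located minimum, by 2.1 kcal/mol. Next, set against B3LYP-D3(BJ)/def2-SVP, B3LYP-D3(BJ)/def2-TZVP//B3LYP-D3(BJ)/def2-SVP moves the barrier, counted from the reactant at its lowest located minimum, by 0.3 kcal/mol: the two values count as about the same; both barriers are in electronic energy in the gas phase. In the same way, set against B3LYP-D3(BJ)/def2-SVP, PBE0-D3(BJ)/def2-SVP//B3LYP-D3(BJ)/def2-SVP moves the barrier, counted from the reactant at its lowest located minimum, by 0.3 kcal/mol: the two values count as about the same; both barriers are in electronic energy in the gas phase. Turn to the remaining two. Set against B3LYP-D3(BJ)/def2-SVP, ωB97X-D/6-311+G(d,p)//B3LYP-D3(BJ)/def2-SVP raises the barrier, counted from the reactant at its lowest located minimum, by 4.5 kcal/mol; both barriers are in electronic energy in the gas phase. Finally, set against B3LYP-D3(BJ)/def2-SVP, ωB97M-V/def2-TZVP//B3LYP-D3(BJ)/def2-SVP raises the barrier, counted from the reactant at its lowest located minimum, by 5.2 kcal/mol; both barriers are in electronic energy in the gas phase.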